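The opening question on seeing the structures is which atoms meet: `CN(C)C(=O)[CH:5]=[N+:7]=[N-:2].FC(F)[C:9]#[CH:8]>>CN(C)C(=O)[C@H:5]1[N:7]=[N:2][C:9](C(F)F)=[CH:8]1`. The step drawn here, read from left to right, is a 1,3-dipolar cycloaddition of a diazo compound to an alkyne. Partner A is `CN(C)C(=O)[CH:5]=[N+:7]=[N-:2]`, which bears N2, C5 and N7, and partner B is `[CH:8]#[C:9]C(F)F`, which bears C8 and C9. The drawing joins C5 to C8 and N2 to C9, and a ring of five atoms closes through C5, N7, N2, C9 and C8. In that ring C5-N7 drops to a single bond and C8-C9 drops to a double bond, and the formal charges on N7 and N2 are gone. The dimethylamide group stands on C5, where a hydrogen also stays, and the difluoromethyl group stands on C9. Three questions follow from the drawing: how high the barrier stands, how long the two forming bonds are at the saddle point, and where that saddle point lies between the two ends of the path.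

The forecaster reasoned that both groups would withdraw density from their partners. It expected the filled orbital of the dipole to meet the empty orbital of the alkyne. The forecaster concluded that weak polarity matching would put the barrier in the upper part of its expected range. The forecaster argued that C5 should attack the unsubstituted terminus C8 and that this bond would be the shorter one at the saddle point. N2 was thought to be the less nucleophilic end, so N2-C9 was expected to stay the longer bond. A strongly exothermic closure should place the saddle point toward the reactant side. The forecaster inferred that the transition state would be early, with both forming distances well beyond bonded values.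

In the calculation, the path runs in one stage. As for the energies, barriers are counted from the complex of the two partners; unless something else is named they are given in electronic energy, in the gas phase, at ωB97M-V/def2-TZVP//B3LYP-D3(BJ)/def2-SVP. The frontier orbitals come next. Partner A carries the HOMO of partner A at -6.5 eV at B3LYP-D3(BJ)/def2-SVP and the LUMO of partner A at -1.9 eV at B3LYP-D3(BJ)/def2-SVP. Partner B carries the HOMO of partner B at -8.5 eV at B3LYP-D3(BJ)/def2-SVP and the LUMO of partner B at -0.1 eV at B3LYP-D3(BJ)/def2-SVP. The gap from the HOMO of partner A to the LUMO of partner B at B3LYP-D3(BJ)/def2-SVP, 6.4 eV, and the gap from the HOMO of partner B to the LUMO of partner A at B3LYP-D3(BJ)/def2-SVP, 6.5 eV, are about the same. The energy budget of the saddle point can then be set out. The electronic distortion energy of partner A at B3LYP-D3(BJ)/def2-SVP in the gas phase, 20.6 kcal/mol, is larger than that of partner B, 8.7 kcal/mol. Next comes an electronic interaction energy of -17.4 kcal/mol between the two distorted partners at the transition state at B3LYP-D3(BJ)/def2-SVP in the gas phase. Overall, the calculation has a reaction energy of -49.3 kcal/mol in electronic energy between the minima at the two ends of the path at ωB97M-V/def2-TZVP//B3LYP-D3(BJ)/def2-SVP in the gas phase. How high does the saddle point stand above the complex? With the saddle point and the minima on both sides kept as optimised at B3LYP-D3(BJ)/def2-SVP, the barrier in electronic energy above the complex of the two partners in the gas phase comes to 19.0 kcal/mol at B3LYP-D3(BJ)/def2-SVP, 21.1 kcal/mol at M06-2X/6-311+G(d,p), 20.9 kcal/mol at ωB97X-D/6-311+G(d,p), 21.9 kcal/mol at ωB97X-D/def2-TZVP and 20.7 kcal/mol at ωB97M-V/def2-TZVP. The blind forecast of 19.5 kcal/mol for the barrier in electronic energy above the complex of the two partners at ωB97M-V/def2-TZVP//B3LYP-D3(BJ)/def2-SVP in the gas phase lies 1.2 kcal/mol under the calculated value and counts as a hit.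

The geometry of the saddle point is s-trans, with the oxygen of the carbonyl group on C5 on the side of its bond to C5 away from the double bond C5-N7. The optimised structure has C5-C8 at 2.18 Å at the transition state. The forecast of 2.25 Å for C5-C8 is 0.07 Å longer than the calculated value and counts as a hit. The other forming bond stands at N2-C9 at 2.36 Å. The forecast of 2.55 Å for N2-C9 is 0.19 Å longer than the calculated value. For comparison, the calculation has C5-C8 at 1.49 Å at the product end of the path and N2-C9 at 1.42 Å.

The electronic structure of the saddle point comes last. Charges are IAO charges and bond orders are Wiberg bond orders in the IAO basis, at B3LYP-D3(BJ)/def2-SVP. The bond order of C5-C8 at the transition state, 0.33, is larger than that of N2-C9, 0.24. Among the bonds already present in the partners, the saddle point has a bond order of 1.28 for C5-N7 at the transition state, a bond order of 2.54 for C8-C9 and a bond order of 2.30 for N7-N2. Charge passes between the partners at this point of the path: partner A has given up 0.12 e of charge at the transition state, and partner B has taken up 0.12 e of charge at the transition state. Measured against the product, C5-C8 has covered 32% of the way to its product bond order at the transition state, and N2-C9 has covered 21% of the way to its product bond order. The two forming bonds have made 26% of their change in bond order on average, and the calculation assigns a synchronicity of 0.80 at the transition state. The blind forecast that the transition state would be early holds: the transition state is early.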